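How high is the barrier for this step? Turn to the drawing, a gold alkyne complex of a propargylic amide: `[Au+:6]<-1(<-[C]2N(C=CN2C(C)C)C(C)C)<-[C:2](#[CH:5]1)CN[C:1](c1c([OH:4])cnc(-c2cccc(c2)OC)c1)=[O:3]>>[Au:6](<-[C]1N(C=CN1C(C)C)C(C)C)/[CH:5]=[C:2]1\C[NH+]=[C:1](c2cc(-c3cc(OC)ccc3)ncc2[OH:4])[O:3]1`.

The step is the attack of an amide oxygen on an alkyne bound to gold. What sits on the metal? At the start Au6 carries a diisopropyl imidazolylidene carbene. The alkyne C2-C5 is the other ligand, and C2 carries a methylene that leads through nitrogen to the amide carbon C1, with O3 as its carbonyl oxygen. The pyridine ring on C1 holds a hydroxyl group with H4 and a methoxyphenyl group. As drawn, C2-O3 forms, and Au6-C2 breaks. That closes a five-membered ring of C2, O3, C1, the nitrogen and the methylene carbon. A neural network potential named OrbMol v2 provided structures and energies. The system is a singly charged cation, treated without a counterion.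

The forecaster saw the structures, the type of step, the method and a remark on the start, and no number. The forecaster reasoned that the strongly donating carbene left the gold only mildly electrophilic, and that gold would slip towards the terminal carbon C5 as O3 approached C2 from the face opposite the metal. It judged this slip favourable because positive charge built on the internal, more substituted carbon C2 and the closure made a five-membered exo ring, and it took the Au6-C2 contact to stretch well before the metal was fully sigma-bonded to C5. It saw the amide oxygen as a good nucleophile, already placed on the side of the methylene, though the tether imposed some strain on the approach angle. The ortho hydroxyl, it thought, probably donated a hydrogen bond to O3 in the starting minimum, which stabilised the reactant, drained the oxygen's electron density and raised the barrier a little. It reasoned that the aryl ring conjugated with the carbonyl and helped carry the developing positive charge on C1 and the nitrogen. With nothing around the ion, charge merely moved from the metal fragment to the forming oxazolinium-like ring, and the forecaster settled on a modest barrier and an early to middling saddle point.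

Now the calculation. What becomes of the new bond? At the saddle point C2-O3 is 2.09 Å, after the step 1.48 Å. The guess of 2.08 Å for C2-O3 at the saddle ended up 0.01 Å too short. And the old contact to gold? Before the step Au6-C2 is 2.28 Å, at the transition state 2.70 Å, after the step 3.00 Å. On Au6-C2 at the transition state the forecaster gave 2.55 Å, which is 0.15 Å too short. Au6-C5 measures 2.10 Å in the transition structure, against 2.22 Å before the step and 2.05 Å after the step. At the saddle point C5-C2 reads 1.25 Å; it is 1.22 Å before the step and 1.31 Å after the step. O3-C1 comes to 1.25 Å in the transition structure, against 1.24 Å before the step and 1.30 Å after the step. The angle Au6-C5-C2 runs from 77° through 105° in the transition state to 125°. And the hydroxyl hydrogen? H4···O3 comes to 1.8 Å in the transition structure, against 1.7 Å before the step and 1.9 Å after the step.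

OrbMol v2 was fitted to ωB97M-V/def2-TZVPD; a small network taught at this level on like steps corrected the electronic energies. Now return to the question you began with. The measure is gas-phase electronic energy, from the starting minimum. The path makes a climb of 14.0 kcal/mol to the saddle point. The path started from one initial conformer. The guess of 11.5 kcal/mol for the barrier turned out 2.5 kcal/mol too low. The end minus the start is 0.3 kcal/mol, too little to call one the lower.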